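`C[C:5]#[CH:4].c1cc([S:8][OH:1])ccn1`

C5-H1 forms, C4-S8 forms and O1-H1 breaks as you read this step from left to right: `C[C:5]#[CH:4].c1cc([S:8][OH:1])ccn1>>C/[CH:5]=[CH:4]/[S@:8](c1ccncc1)=[O:1]`. The step drawn here, read from left to right, is a syn addition of a sulfenic acid to an alkyne over five centres, giving the vinyl sulfoxide. What is the alkyne? It is propyne, with C4 at the terminal end carrying its hydrogen and C5 carrying the methyl group. What is the acid? S8 stands on the ring carbon opposite the nitrogen of a pyridine ring and also carries O1, and O1 carries H1. Where do the atoms go? H1 passes from O1 to C5, and S8 attaches to C4. In the product, C5 carries the former H1 and the methyl group, while C4 carries S8 and its own hydrogen. C5-C4, drawn triple in propyne, is drawn double in the product, and the bond from sulfur to oxygen, drawn single in the acid, is drawn double there. You find the methyl group and S8 on opposite sides of the carbon-carbon double bond, with H1 and S8 on the same side. S8 now carries O1, C4 and the ring, and it is drawn as a stereocentre. Every structure stays as optimised in the gas phase; a solvent model changes the energy alone; one level serves throughout, B3LYP-D3(BJ)/def2-SVP, and the energies are electronic; barriers are heights above the separated molecules. In the gas phase this step's barrier is 12.4 kcal/mol; in a conductor-like polarizable continuum model of acetonitrile it is 16.0 kcal/mol: a change of +3.6 kcal/mol. In the class as counted, 338 steps, the shift of the barrier has +3.0 kcal/mol as its median and +2.3 kcal/mol to +3.7 kcal/mol as the span of eight in ten; this step is one of the counted; it lies within that span. Turning to a further step of this class, the estimate of the barrier in the conductor-like model of acetonitrile is the value in the gas phase plus 3.0 kcal/mol, plus or minus 0.7 kcal/mol (so far does the span reach from its median); the margin takes up the spread of the shift: how near a continuum model comes to a real solvent is another matter. Taking this step as the case, 12.4 kcal/mol plus 3.0 kcal/mol is 15.4 kcal/mol; in the conductor-like model of acetonitrile the calculation finds 16.0 kcal/mol, so that 0.6 kcal/mol lies between the two, inside the margin; with nothing added the gap would be 3.6 kcal/mol.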